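The ring first: at the saddle point of `C/[CH:4]=[CH:1]/[CH:2]=[O:5].C[C:8](C)=[CH:7]c1ccco1>>C[C@@H:4]1[CH:1]=[CH:2][O:5][C@@H:7](c2ccco2)[C:8]1(C)C`, the reacting atoms C4, C1, C2, O5, C7 and C8 form a ring of six atoms, and the shape is exo. As drawn, from left to right, this step is a hetero-Diels-Alder reaction of a heterodiene with an alkene.

Reading the structures: `C/[CH:4]=[CH:1]/[CH:2]=[O:5]` has a double bond C4-C1, a single bond C1-C2 and a double bond C2-O5, with a methyl group on C4. Its partner `C[C:8](C)=[CH:7]c1ccco1` has the double bond C8-C7, two methyl groups on C8 and the furan ring on C7. Two bonds form, C4-C8 and O5-C7. C1-C2 rises to a double bond. C4-C1 drops to a single bond, C2-O5 drops to a single bond, and C8-C7 drops to a single bond. In the product, C8 keeps both methyl groups, C7 the furan ring and C4 its methyl group.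

The saddle point and the minima on both sides were optimised at B3LYP-D3(BJ)/def2-SVP, and every other level here is a single point on those geometries. How high is this saddle point at each level? How far apart do the numbers lie? And what does each level give for the reaction energy?

For the energies, what follows is electronic energy at B3LYP-D3(BJ)/def2-SVP in the gas phase, with each barrier counted from the separated molecules, wherever nothing else is named.

Shifts go down in these notes ahead of the barriers. The first single point swaps the basis set. In electronic energy in the gas phase, the change from B3LYP-D3(BJ)/def2-SVP to B3LYP-D3(BJ)/def2-TZVP//B3LYP-D3(BJ)/def2-SVP raises the barrier, counted from the separated molecules, by 4.5 kcal/mol. The next one puts a new functional on that same basis set. In electronic energy in the gas phase, the change from B3LYP-D3(BJ)/def2-SVP to M06-2X/def2-TZVP//B3LYP-D3(BJ)/def2-SVP raises the barrier, counted from the separated molecules, by 7.2 kcal/mol. The last one returns to the basis set of the geometry, with another functional. In electronic energy in the gas phase, the change from B3LYP-D3(BJ)/def2-SVP to PBE0-D3(BJ)/def2-SVP//B3LYP-D3(BJ)/def2-SVP lowers the barrier, counted from the separated molecules, by 1.2 kcal/mol.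

Now the barriers themselves, in the same order of levels. The reference is the geometry's own level, where the saddle point has a 22.5 kcal/mol barrier at B3LYP-D3(BJ)/def2-SVP in the gas phase, in electronic energy, above the separated molecules. The first single point gives a 27.0 kcal/mol barrier at B3LYP-D3(BJ)/def2-TZVP//B3LYP-D3(BJ)/def2-SVP in the gas phase, in electronic energy, above the separated molecules. Next in line comes a 29.7 kcal/mol barrier at M06-2X/def2-TZVP//B3LYP-D3(BJ)/def2-SVP in the gas phase, in electronic energy, above the separated molecules. The last single point gives a 21.3 kcal/mol barrier at PBE0-D3(BJ)/def2-SVP//B3LYP-D3(BJ)/def2-SVP in the gas phase, in electronic energy, above the separated molecules.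

The reaction energies come in the same order. The step starts this list with a reaction energy of -19.7 kcal/mol at B3LYP-D3(BJ)/def2-SVP in the gas phase, in electronic energy, between the separate, relaxed molecules of the two sides. The first single point brings a reaction energy of -12.3 kcal/mol at B3LYP-D3(BJ)/def2-TZVP//B3LYP-D3(BJ)/def2-SVP in the gas phase, in electronic energy, between the separate, relaxed molecules of the two sides. Then comes a reaction energy of -23.3 kcal/mol at M06-2X/def2-TZVP//B3LYP-D3(BJ)/def2-SVP in the gas phase, in electronic energy, between the separate, relaxed molecules of the two sides. The list closes with a reaction energy of -28.2 kcal/mol at PBE0-D3(BJ)/def2-SVP//B3LYP-D3(BJ)/def2-SVP in the gas phase, in electronic energy, between the separate, relaxed molecules of the two sides.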